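When two separate molecules close a four-membered ring, do the two new bonds grow at one pace, or does one of them run ahead of the other? The step as drawn is `O=[C:9]=[C:8](F)F.CC[C:3]#[C:4]C(F)F>>CC[C:3]1=[C:4](C(F)F)[C:9](=O)[C:8]1(F)F`. As drawn, from left to right, this step is a [2+2] cycloaddition of a ketene with an alkyne to a cyclobutenone. Partner A is `O=[C:9]=[C:8](F)F`, which bears C8 and C9, and partner B is `CC[C:3]#[C:4]C(F)F`, which bears C3 and C4.

Two bonds form: C8-C3 and C9-C4. C8 bears two fluorine atoms and is doubly bonded to C9, which also holds the oxygen. C3 bears the ethyl group, C4 the difluoromethyl group, and the two are joined by a triple bond. In the product C8-C9 drops to a single bond, C9 remains a carbonyl carbon, and C3 and C4 stay joined by a double bond inside the ring. The drawing leaves several matters open. How long are the new bonds at the saddle point? Does charge pass from one partner to the other?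

In the optimised saddle point the distances are 2.83 Å for C8-C3 and 1.99 Å for C9-C4 at the transition state. For scale, the calculation has C8-C3 measuring 1.53 Å at the product end of the path and C9-C4 measuring 1.50 Å. Charges are IAO charges and bond orders are Wiberg bond orders in the IAO basis, at B3LYP-D3(BJ)/def2-SVP. Which of the two new bonds has come further? C9-C4 is further along than C8-C3 at the transition state, because the bond order of C8-C3 at the transition state, 0.07, is smaller than that of C9-C4, 0.33. C8-C3 has made 7% of its change in bond order at the transition state, and C9-C4 has made 32% of its change in bond order. Along the path C8-C3 lags behind C9-C4. The multiple bonds of the partners stand at a C8-C9 bond order of 1.50 at the transition state and a C4-C3 bond order of 2.43.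

Does charge move between the partners on the way? Partner A has taken up 0.21 e of charge at the transition state, and partner B has given up 0.21 e of charge at the transition state. The carbon C9 shows a charge of 0.34 e on C9 at the reactant end of the path and a charge of 0.26 e on C9 at the transition state.

Where between the two ends of the path does this structure lie? The transition state is early, and on average the two forming bonds stand at 20% of their change in bond order at the transition state. Is there an intermediate on the way to the ring? The path runs in two stages through a single transition state, with no minimum between them.

How high is the climb, and how much does its height depend on the method? What follows is free energy (low modes after Grimme, 1 M) at M06-2X/def2-TZVP on geometries from B3LYP-D3(BJ)/def2-SVP in the gas phase, with each barrier counted from the complex of the two partners, wherever nothing else is named. One set of structures, the saddle point and the minima on both sides as optimised at B3LYP-D3(BJ)/def2-SVP, gives a barrier in free energy (low modes after Grimme, 1 M) above the complex of the two partners in the gas phase of 8.6 kcal/mol at B3LYP-D3(BJ)/def2-SVP, 6.8 kcal/mol at B3LYP-D3(BJ)/6-31G(d), 5.7 kcal/mol at PBE0-D3(BJ)/def2-TZVP, 10.9 kcal/mol at ωB97M-V/def2-TZVP and 10.6 kcal/mol at M06-2X/def2-TZVP. Where does the step end? The path closes with a reaction energy of -61.0 kcal/mol at M06-2X/def2-TZVP//B3LYP-D3(BJ)/def2-SVP in the gas phase, in free energy (low modes after Grimme, 1 M), between the minima at the two ends of the path.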